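Two molecules stand on the left of the reaction as drawn: `CCC(=O)[N-:5][N+:4](C)=[CH2:3].CO[CH:1]=[CH2:7]>>CCC(=O)[N:5]1[N:4](C)[CH2:3][CH2:7][C@@H:1]1OC`. As drawn, from left to right, this step is a 1,3-dipolar cycloaddition of an azomethine imine to an alkene. In `CCC(=O)[N-:5][N+:4](C)=[CH2:3]`, N5 carries a formal negative charge and a propanoyl group, attached through its carbonyl carbon. Its neighbour N4 carries a formal positive charge and a methyl group, and is double-bonded to C3, a methylene end. In `CO[CH:1]=[CH2:7]`, the double bond lies between C1 and C7: C1 bears a methoxy group and one hydrogen, and C7 is a methylene end. Two bonds form, C3-C7 and N5-C1. C3-N4 drops to a single bond, and C7-C1 drops to a single bond. The product holds a new five-membered ring of N5, N4, C3, C7 and C1, and both formal charges are gone. C3 and C7 are now ring methylene carbons, and C1 is a stereocentre bearing the methoxy group, one hydrogen, N5 and C7. B3LYP-D3(BJ)/def2-SVP, gas phase, for energies, geometries and harmonic frequencies alike; in this class two molecules meet at the saddle point, and both barriers count from the separated molecules. This step's numbers are for its exo transition state, which lies above the endo one. The zero-point energy is the vibrational energy left at absolute zero; the saddle point's share less the starting point's is added to the electronic barrier. This step's barrier is 5.3 kcal/mol in electronic energy and 6.5 kcal/mol with zero-point energy: a correction of +1.2 kcal/mol. The median of the corrections over 339 counted steps of this class is +1.6 kcal/mol; between +1.2 kcal/mol and +1.8 kcal/mol lie four of five; the step told here lies at the lower end of that range. The class's lesson for a further step: electronic barrier plus 1.6 kcal/mol for the barrier with zero-point energy; a margin of 0.4 kcal/mol covered at least four in five counted steps. 5.3 kcal/mol plus 1.6 kcal/mol makes 6.9 kcal/mol; computed: 6.5 kcal/mol; the gap, 0.4 kcal/mol, lies inside the margin.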